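Two bonds have to be made in `CC(=O)[CH:6]=[N+:9]=[N-:4].CS[CH:3]=[CH2:1]>>CS[C@@H:3]1[C@H:6](C(C)=O)[N:9]=[N:4][CH2:1]1`: C6-C3 and N4-C1. As drawn, from left to right, this step is a 1,3-dipolar cycloaddition of a diazo compound to an alkene. The diazo compound `CC(=O)[CH:6]=[N+:9]=[N-:4]` holds a chain of three atoms, C6, N9 and N4, with C6-N9 and N9-N4 drawn as double bonds; N9 carries a formal positive charge and N4 a formal negative charge. C6 bears one hydrogen and an acetyl group, joined through its carbonyl carbon. The alkene `[CH2:1]=[CH:3]SC` has its double bond between C3 and C1: C3 bears one hydrogen and a methylthio group, joined through sulfur, and C1 is a methylene end. The product side has one molecule, `CS[C@H:3]1[CH2:1][N:4]=[N:9][C@H:6]1C(C)=O`, a five-membered ring of three carbons and two nitrogens, running C3, C6, N9, N4, C1 and back to C3. The new bond C6-C3 links the carbon with the acetyl group to the carbon with the methylthio group, and the new bond N4-C1 links the terminal nitrogen to the methylene end. No drawn bond is gone outright: C6-N9 drops to a single bond, and C3-C1 drops to a single bond. The ring has its one double bond between N9 and N4 and bears no formal charge. C3 and C6 are both stereocentres, each drawn with a defined configuration. The two levels differ in how the energy is computed, not in the structures: the geometries are those of B3LYP-D3(BJ)/def2-SVP; electronic energies in the gas phase are used throughout; reaction energies are differences between the separate, relaxed molecules of the two sides. At B3LYP/def2-SVP this step's reaction energy is -17.5 kcal/mol; at B3LYP-D3(BJ)/def2-SVP it is -25.8 kcal/mol: a shift of -8.3 kcal/mol. For this class (719 counted steps), the shift has a median of -7.8 kcal/mol, eight of ten from -9.7 kcal/mol to -6.3 kcal/mol; this step is among those counted and lies inside that span. With a further step of this class in hand, the class's rule gives that step's reaction energy at B3LYP-D3(BJ)/def2-SVP as the one at B3LYP/def2-SVP less 7.8 kcal/mol, with a margin of 1.9 kcal/mol, that span's farthest reach from its median; the margin is on the shift between the two levels alone, not on how accurate either level is. For this step the rule yields -17.5 kcal/mol less 7.8 kcal/mol, that is -25.3 kcal/mol; the calculation at B3LYP-D3(BJ)/def2-SVP has -25.8 kcal/mol; the two values lie 0.5 kcal/mol apart, inside the margin.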